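I start where the forecaster started, with the drawing: `C[N+:8](=[CH2:5])[N-:3]C(=O)C(F)(F)F.C/[CH:1]=[CH:7]\CC#N>>C[N:8]1[CH2:5][C@@H:1](C)[C@@H:7](CC#N)[N:3]1C(=O)C(F)(F)F`. The step drawn here, read from left to right, is a 1,3-dipolar cycloaddition of an azomethine imine to an alkene. Partner A is `[CH2:5]=[N+:8](C)[N-:3]C(=O)C(F)(F)F`, which bears N3, C5 and N8, and partner B is `C/[CH:1]=[CH:7]\CC#N`, which bears C1 and C7. The forecaster thought that C5 would be the electron-poor end of partner A and N3 the electron-rich end. That was its opening move, and I now check the drawing myself. N8 is drawn as the positive nitrogen, with a methyl group on it and a double bond to C5. N3 is drawn as the negative nitrogen, and it bears the trifluoroacetyl group. C1 bears a methyl group. C7 bears a cyanomethyl group. A double bond joins C1 and C7. Two bonds form, C5-C1 and N3-C7. C5-N8 drops to a single bond, and C1-C7 drops to a single bond. The product is a five-membered ring.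

Back to the forecaster's line of thought. It reasoned that the methyl group would donate to C1 and that the cyanomethyl group would withdraw from C7. It expected the carbon-carbon contact to be the shorter one at the saddle point, and it expected the nitrogen-carbon contact to stay the longer one. It judged that the difference between the two would be moderate. It pictured the saddle point as central in its overall geometry. It expected a count from the complex of the two partners to have paid already for the lost rotation and translation, and it expected the lost conjugation of alkene and dipole to remain as the price of the climb.

That is the forecast. Now I go to the computed saddle point, which is the endo one, and I take one bond at a time. The optimised structure has a C5-C1 distance of 2.11 Å at the transition state. The forecast of 2.20 Å for C5-C1 came out 0.09 Å too long, which counts as a hit.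

I move to the nitrogen end of the ring. Here the calculation holds an N3-C7 distance of 2.29 Å. The forecast of 2.48 Å for N3-C7 came out 0.19 Å too long.

I need a yardstick for both distances, so I go to the far end of the path. There I read a C5-C1 distance of 1.54 Å at the product end of the path and an N3-C7 distance of 1.48 Å.

Distances alone will not place the saddle point, so I turn to bond orders. Bond orders are Wiberg bond orders in the IAO basis and charges are IAO charges, at B3LYP-D3(BJ)/def2-SVP. The forming bonds stand at a bond order of 0.42 for C5-C1 at the transition state and a bond order of 0.27 for N3-C7. The two old double bonds are still there to read: I find a bond order of 1.37 for C5-N8 and a bond order of 1.48 for C1-C7. Now I put the forming bonds on a scale. C5-C1 has covered 43% of the way to its product bond order, and N3-C7 has covered 28% of the way to its product bond order. The two forming bonds have made 36% of their change in bond order on average. The step has a synchronicity of 0.80 at the transition state. Along the path the bonds change in one stage. The blind forecast that the transition state would be central does not hold: the saddle point is early.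

Next the atoms at the ring's new bonds, each in two frames. N3 goes with a charge of -0.40 e on N3 at the reactant end of the path and a charge of -0.31 e on N3 at the transition state. C7 goes with a charge of -0.14 e on C7 at the reactant end of the path and a charge of -0.07 e on C7 at the transition state. C5 has a charge of -0.13 e on C5 at the reactant end of the path and a charge of -0.13 e on C5 at the transition state. C1 has a charge of -0.13 e on C1 at the reactant end of the path and a charge of -0.16 e on C1 at the transition state.

I turn to the orbitals of the separate partners. Partner A has the HOMO of partner A at -6.8 eV at B3LYP-D3(BJ)/def2-SVP and the LUMO of partner A at -2.4 eV at B3LYP-D3(BJ)/def2-SVP. Partner B has the HOMO of partner B at -7.4 eV at B3LYP-D3(BJ)/def2-SVP and the LUMO of partner B at -0.2 eV at B3LYP-D3(BJ)/def2-SVP. The gap from the HOMO of partner A to the LUMO of partner B at B3LYP-D3(BJ)/def2-SVP, 6.5 eV, is larger than the gap from the HOMO of partner B to the LUMO of partner A at B3LYP-D3(BJ)/def2-SVP, 5.0 eV.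

Now I am ready for energies. Energies are given in free energy (harmonic, 1 M) at ωB97M-V/def2-TZVP//B3LYP-D3(BJ)/def2-SVP in the gas phase and a barrier is counted from the complex of the two partners, unless something else is named. I begin with what it costs to bend the partners into shape. The electronic distortion energy of partner B at B3LYP-D3(BJ)/def2-SVP in the gas phase, 11.6 kcal/mol, is smaller than that of partner A, 16.4 kcal/mol. Against that cost stands an electronic interaction energy of -23.7 kcal/mol between the two distorted partners at the transition state at B3LYP-D3(BJ)/def2-SVP in the gas phase. The 16.4 kcal/mol of electronic energy to distort partner A, the 11.6 kcal/mol of electronic energy to distort partner B and the electronic interaction energy of -23.7 kcal/mol between them add up to the barrier of 4.3 kcal/mol in electronic energy above the separated molecules at B3LYP-D3(BJ)/def2-SVP in the gas phase.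

Where does the path end? It closes on a -23.4 kcal/mol reaction energy at ωB97M-V/def2-TZVP//B3LYP-D3(BJ)/def2-SVP in the gas phase, in free energy (harmonic, 1 M), between the minima at the two ends of the path.

One question remains, and it is the height of the climb from the complex. The calculation sets the step at a 24.7 kcal/mol barrier at ωB97M-V/def2-TZVP//B3LYP-D3(BJ)/def2-SVP in the gas phase, in free energy (harmonic, 1 M), above the complex of the two partners. The blind forecast of 22.0 kcal/mol for the barrier in free energy (harmonic, 1 M) above the complex of the two partners at ωB97M-V/def2-TZVP//B3LYP-D3(BJ)/def2-SVP in the gas phase came out 2.7 kcal/mol too low.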